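Take `C[C:7](/[CH:8]=[N:3]/c1cccc(C(F)(F)F)c1)=[N+:5]=[N-:4]>>C[c:7]1[cH:8][n:3](-c2cccc(C(F)(F)F)c2)[n:4][n:5]1` and start with the groups on the chain: C7 carries a methyl group, C8 carries one hydrogen, and N3 carries a phenyl ring with a trifluoromethyl group at a meta position. As drawn, from left to right, this step is a ring closure of an alpha-diazoimine to a 1,2,3-triazole. No atom leaves and no atom comes in: `C[C:7](/[CH:8]=[N:3]/c1cccc(C(F)(F)F)c1)=[N+:5]=[N-:4]` and `C[c:7]1[cH:8][n:3](-c2cccc(C(F)(F)F)c2)[n:4][n:5]1` are isomers. The reactant is one open chain of five heavy atoms, running N3, C8, C7, N5, N4, with the aryl group and the methyl group as its branches. N3 is double-bonded to C8, which makes that end an imine. C8 is single-bonded to C7. C7 is double-bonded to N5 and N5 to N4, which makes the other end a diazo group, with the formal plus charge on N5 and the formal minus charge on N4. N3 has two neighbours, C8 and the aryl ring, and N4 has one, N5. These two nitrogens stand at the two ends of the chain, so a bond between them closes a ring. That bond is N3-N4, and it forms in this step. As drawn, N3-C8 and C7-N5 drop to single bonds and C8-C7 rises to a double bond. New in the product is a five-membered ring of C7, C8, N3, N4 and N5, in which N3 bears the aryl group, C8 and N4, N4 has two ring neighbours, and the formal charges are gone. The two barriers are taken from the minimum at the reactant end of the path; one level serves throughout, B3LYP-D3(BJ)/def2-SVP, for geometries and harmonic frequencies too; free energies are for an ideal gas at 1 atm, 298.15 K; in this class one molecule passes through the saddle point. A Gibbs free energy of activation adds to the electronic barrier the changes in zero-point energy, thermal enthalpy and, times minus the temperature, entropy. For this step the calculation gives 6.9 kcal/mol in electronic energy and 7.8 kcal/mol in free energy: its correction is +0.9 kcal/mol. One molecule keeps its translation and nearly all its rotation: the entropy term alone comes to +1.8 kcal/mol. 38 steps of the class are counted: their median correction is +0.8 kcal/mol, and four of five run from +0.2 kcal/mol to +1.1 kcal/mol; this step's correction lies inside that range. To estimate a further step of this class, add 0.8 kcal/mol to its electronic barrier and expect to be within 0.6 kcal/mol, as for at least four in five counted steps. Applied here the rule yields 7.7 kcal/mol, the calculation 7.8 kcal/mol; that leaves 0.1 kcal/mol, which is inside the margin.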